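What barrier, what lengths of the two changing bonds and what position of the transition state belong to the step `CCC[N:3](C)C.C=C[CH2:1][Cl:2]>>C=C[CH2:1][N+:3](C)(C)CCC.[Cl-:2]`?

The forecaster could see only the structures, the changing bonds, the level, the medium and the question; it could see no calculated number. In the drawing, N3 carries two methyl groups and a propyl group. C1 is a methylene carbon that carries Cl2 and is joined to a vinyl group. N3-C1 forms and C1-Cl2 breaks, so the nitrogen ends up with a formal positive charge and the chlorine leaves as chloride.

The step drawn here, read from left to right, is a Menshutkin reaction (an amine with an alkyl halide).

Partner A is `CCC[N:3](C)C`, which bears N3, and partner B is `C=C[CH2:1][Cl:2]`, which bears C1 and Cl2.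

The forecaster reasoned that the vinyl group next to C1 would conjugate with the partial bonds at that carbon and lower the barrier. It expected the alkyl groups to raise the electron density on N3 and make it a decent nucleophile. The forecaster judged that chloride would be a reasonable leaving group and no excellent one. The forecaster inferred a barrier for a step between two neutral molecules from these points. The forecaster pictured a fairly symmetric backside arrangement. It expected C1-Cl2 to be stretched well beyond its normal length. It expected N3-C1 to stay long, with the usual stretch of a transition state added to the product bond. The forecaster argued that the separated ions would lie above the neutral pair in electronic energy, and that this would keep the transition state from being early. It concluded that the transition state would be central.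

Now the calculation. The path runs in one stage, and the saddle point has a single imaginary frequency of 352i cm-1.

Take the breaking bond: the optimised structures have a C1-Cl2 distance of 1.87 Å at the reactant end of the path and a C1-Cl2 distance of 2.27 Å at the transition state. The forecast of 2.40 Å for C1-Cl2 is 0.13 Å longer than the calculated value and counts as a hit.

For the forming bond, the calculation has an N3-C1 distance of 1.53 Å at the product end of the path and an N3-C1 distance of 2.44 Å at the transition state. The forecast of 2.10 Å for N3-C1 is 0.34 Å shorter than the calculated value.

How high is the climb? The level is ωB97M-V/def2-TZVP//B3LYP-D3(BJ)/ma-def2-SVP (with p functions on hydrogen) in a conductor-like polarizable continuum model of acetonitrile and the energies are given in electronic energy, unless something else is named; a barrier is counted from the separated molecules; the geometries were optimised in that medium too. On the way to the saddle point, the electronic distortion energy of partner B at B3LYP-D3(BJ)/ma-def2-SVP (with p functions on hydrogen) in a conductor-like polarizable continuum model of acetonitrile, 11.7 kcal/mol, is larger than that of partner A, 0.8 kcal/mol. Against these distortions stands an electronic interaction energy of -10.0 kcal/mol between the two distorted partners at the transition state at B3LYP-D3(BJ)/ma-def2-SVP (with p functions on hydrogen) in a conductor-like polarizable continuum model of acetonitrile. On the geometries optimised at B3LYP-D3(BJ)/ma-def2-SVP (with p functions on hydrogen), the saddle point's and those of the minima on both sides, the barrier in electronic energy above the separated molecules in a conductor-like polarizable continuum model of acetonitrile comes to 2.6 kcal/mol at B3LYP-D3(BJ)/ma-def2-SVP (with p functions on hydrogen), 5.6 kcal/mol at B3LYP-D3(BJ)/def2-TZVP, 9.4 kcal/mol at PBE0-D3(BJ)/def2-TZVP, 10.4 kcal/mol at ωB97X-D/def2-TZVP and 11.4 kcal/mol at ωB97M-V/def2-TZVP. The blind forecast of 22.0 kcal/mol for the barrier in electronic energy above the separated molecules at ωB97M-V/def2-TZVP//B3LYP-D3(BJ)/ma-def2-SVP (with p functions on hydrogen) in a conductor-like polarizable continuum model of acetonitrile lies 10.6 kcal/mol over the calculated value.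

Where on the path does the saddle point lie? The charges are IAO charges and the bond orders are of Wiberg's kind, in the IAO basis, at B3LYP-D3(BJ)/ma-def2-SVP (with p functions on hydrogen). The two bonds carry a bond order of 0.20 for N3-C1 at the transition state and a bond order of 0.50 for C1-Cl2. On the leaving atom the calculation has -0.21 e on Cl2 at the reactant end of the path and -0.57 e on Cl2 at the transition state. Between the molecules, partner A has given up 0.21 e of charge at the transition state, and partner B has taken up 0.21 e of charge at the transition state. N3-C1 has covered 21% of the way to its product bond order at the transition state, and C1-Cl2 has covered 44% of the way to its product bond order. The two forming and breaking bonds have made 33% of their change in bond order on average. The blind forecast that the transition state would be central does not hold: the saddle point is early.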